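Start with the drawing: `CO[C:2]([C:5](C)=[CH2:1])=[CH2:3].FC(F)[CH:8]=[O:6]>>CO[C:2]1=[C:5](C)[CH2:1][C@@H:8](C(F)F)[O:6][CH2:3]1`. The diene carries a methoxy group on C2 and a methyl group on C5, and the aldehyde carries a difluoromethyl group on C8. Two bonds form, C1-C8 and C3-O6. As drawn, C5-C2 rises to a double bond, while C1-C5, C2-C3 and C8-O6 each drop to a single bond. The product `COC1=C(C)C[C@@H](C(F)F)OC1` is a six-membered ring.

The second reaction swaps the methoxy group on C2 for a methoxycarbonyl group, which gives the diene `[CH2:1]=[C:5](C)[C:2](=[CH2:3])C(=O)OC`. The aldehyde stays as it was. C2 takes on no new bond itself, but it is attached directly to C3, and C3 is one of the two diene carbons that picks up a new partner.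

What should that swap do? The forecaster reasoned that the difluoromethyl group would leave the carbonyl short of electrons. The diene would then be the partner that supplies them. A methoxy group on C2 should feed electrons into the diene, while an ester group there should draw them out. The forecaster concluded that the methoxy member would have the lower barrier, and it guessed a size for the gap between the two.

Energies are given in electronic energy at ωB97M-V/def2-TZVP//B3LYP-D3(BJ)/def2-SVP in the gas phase and a barrier is counted from the separated molecules, unless something else is named. On the order of the two members, the blind forecast that the methoxy member would have the lower barrier does not hold: the barrier in electronic energy above the separated molecules at ωB97M-V/def2-TZVP//B3LYP-D3(BJ)/def2-SVP in the gas phase for the methoxycarbonyl member, 15.2 kcal/mol, is lower than that for the methoxy member, 21.4 kcal/mol. The blind forecast of 5.0 kcal/mol for the gap by which the methoxy member would lie below the other, both barriers taken in electronic energy above the separated molecules at ωB97M-V/def2-TZVP//B3LYP-D3(BJ)/def2-SVP in the gas phase, came out 11.2 kcal/mol too large. With the methoxycarbonyl group in place of the methoxy group on C2, the barrier in electronic energy above the separated molecules at ωB97M-V/def2-TZVP//B3LYP-D3(BJ)/def2-SVP in the gas phase of the methoxycarbonyl member lies 6.2 kcal/mol below that of the methoxy member. For the method that produced the geometries, the barrier in electronic energy above the separated molecules at B3LYP-D3(BJ)/def2-SVP in the gas phase for the methoxy member, 14.1 kcal/mol, is higher than that for the methoxycarbonyl member, 8.2 kcal/mol.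

Now to the transition states themselves, one bond at a time. For these, the bond orders are of Wiberg's kind, in the IAO basis, at B3LYP-D3(BJ)/def2-SVP. C3-O6 stands right beside the changed group, and a chemist asks about it straight away. The two members are about the same in the mean share of their change in bond order that the two forming bonds have made and the share of its change in bond order that C3-O6 has made, all at the transition state.

That leaves the other new bond. C1 is attached to C5, and C5 is attached to C2. At C1-C8, the calculation finds that the share of its change in bond order that C1-C8 has made at the transition state of the methoxy member, 52%, is larger than that at the transition state of the methoxycarbonyl member, 41%. Within the methoxy member, at the transition state of the methoxy member, C1-C8 is further along than C3-O6. The two new bonds can also be compared for evenness, and here the synchronicity at the transition state of the methoxy member, 0.73, is smaller than that at the transition state of the methoxycarbonyl member, 0.87.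

The step ends at the closed ring, and for that end of the path the reaction energy in electronic energy between the separate, relaxed molecules of the two sides at ωB97M-V/def2-TZVP//B3LYP-D3(BJ)/def2-SVP in the gas phase for the methoxycarbonyl member, -38.4 kcal/mol, is lower than that for the methoxy member, -29.8 kcal/mol.

Does the progress of C1-C8 at the transition state go along with the barrier here?

In this pair the lower barrier in electronic energy above the separated molecules at ωB97M-V/def2-TZVP//B3LYP-D3(BJ)/def2-SVP in the gas phase goes with the smaller share of its change in bond order that C1-C8 has made at the transition state.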